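Which groups sit on or next to the reacting atoms? The step is drawn as `CCC[C:6]#[N+:2][S-:3].C1CC1[CH:1]=[CH2:9]>>CCC[C:6]1=[N:2][S:3][C@@H:1](C2CC2)[CH2:9]1`. The step drawn here, read from left to right, is a 1,3-dipolar cycloaddition of a nitrile sulfide to an alkene.

The nitrile sulfide is a chain of C6, N2 and S3. C6 carries a propyl group and is joined to N2 by a triple bond. N2 bears a formal positive charge and carries S3, which bears a formal negative charge and has no other neighbour. In the alkene, C1 and C9 share a double bond. C1 bears one hydrogen and a cyclopropyl group, and C9 is a methylene end with two hydrogens.

Which atoms of the two molecules meet? The labels pair C6 with C9 and S3 with C1. The carbon with the propyl group thus takes the methylene end of the alkene, and the sulfur takes the carbon with the cyclopropyl group. Two bonds form in the same step: C6-C9 and S3-C1.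

What becomes of the bonds already there? C6-N2 drops to a double bond, and C9-C1 drops to a single bond. N2 and S3 stay joined to each other, and the propyl chain and the three-membered ring stay as drawn.

What is new in the product? A five-membered ring closes through C6, N2, S3, C1 and C9, and the formal charges are gone. C1 is now a stereocentre, holding its hydrogen and the cyclopropyl group, and C6 keeps its propyl group beside the one double bond of the ring.

On geometries from B3LYP-D3(BJ)/def2-SVP throughout: electronic energies in the gas phase, with barriers from the separated molecules. +5.5 kcal/mol: by so much this step's barrier moves from B3LYP-D3(BJ)/def2-SVP, 4.2 kcal/mol, to ωB97M-V/def2-TZVP, 9.7 kcal/mol. The 462 steps of its class computed alike show +5.1 kcal/mol in the median for that change, eight of ten between +4.1 kcal/mol and +6.2 kcal/mol: this step lies inside that span. The barrier at B3LYP-D3(BJ)/def2-SVP with the class's median added came within 1.1 kcal/mol of the barrier at ωB97M-V/def2-TZVP in eight of ten or more of these steps: allow for as much on a next step of the class. On this step itself 4.2 kcal/mol with the median added gives 9.3 kcal/mol, 0.4 kcal/mol from the 9.7 kcal/mol at ωB97M-V/def2-TZVP: within that allowance; taken as it is, the barrier at B3LYP-D3(BJ)/def2-SVP misses that at ωB97M-V/def2-TZVP by 5.5 kcal/mol; this step is one of the 462 steps counted.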